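In the step drawn as `CS[C:6]([O:1][CH2:5][C:2](c1ccc([N+](=O)[O-])cc1)=[CH2:4])=[S:3]>>CS[C:6](=[O:1])[S:3][CH2:4][C:2](c1ccc([N+](=O)[O-])cc1)=[CH2:5]`, a para-nitrophenyl group stands on C2 and a methylsulfanyl group on C6. As drawn, from left to right, this step is a [3,3] rearrangement of an O-allylic thiono compound to the S-allylic thiolo compound, drawn as one step. The reactant, `[CH2:4]=[C:2]([CH2:5][O:1][C:6](=[S:3])SC)c1ccc([N+](=O)[O-])cc1`, is a thiocarbonyl compound: C6 carries a double bond to S3, a single bond to O1 and the methylsulfanyl group. O1 is joined to the methylene carbon C5, and C5 is joined to C2, an alkene carbon whose double-bond partner is the terminal methylene carbon C4. C2 bears the aryl ring and no hydrogen, and the ring's nitro group stands para to C2. C4 and C5 each bear two hydrogens and no further substituent. The product, `[CH2:5]=[C:2]([CH2:4][S:3][C:6](=[O:1])SC)c1ccc([N+](=O)[O-])cc1`, is a carbonyl compound: C6 carries a double bond to O1, a single bond to S3 and the methylsulfanyl group. S3 is joined to the methylene carbon C4, and C4 is joined to C2, whose double-bond partner on this side is the terminal methylene carbon C5. The single-bonded neighbours of C6 are one sulfur and one oxygen in the reactant, and two sulfur atoms in the product. S3-C4 forms, between the thiocarbonyl sulfur and the alkene end of the reactant. O1-C5 breaks, between the oxygen and its methylene carbon. C6-O1 rises to a double bond, and S3-C6 drops to a single bond. C5-C2 rises to a double bond, and C2-C4 drops to a single bond. The two levels differ in how the energy is computed, not in the structures: the geometries are those of B3LYP-D3(BJ)/def2-SVP; by reaction energy is meant the difference between the reactant and the product, each at its lowest located minimum; the energies are electronic, in the gas phase. From B3LYP-D3(BJ)/def2-SVP to ωB97M-V/def2-TZVP this step's reaction energy goes from -13.2 kcal/mol to -13.5 kcal/mol; the shift is -0.3 kcal/mol. For this class (344 counted steps), the shift has a median of -1.3 kcal/mol, eight of ten from -1.9 kcal/mol to -0.8 kcal/mol; this step is among those counted and lies over that span. For a further step of this class, the estimate of the reaction energy at ωB97M-V/def2-TZVP is the value at B3LYP-D3(BJ)/def2-SVP less 1.3 kcal/mol, with a margin of 0.6 kcal/mol, as far as that span reaches from the median; it is the shift's spread that the margin measures: how near either level comes to the true value is another matter. Applied to this step, the rule turns -13.2 kcal/mol into -14.5 kcal/mol (less 1.3 kcal/mol); the value computed at ωB97M-V/def2-TZVP is -13.5 kcal/mol, 1.0 kcal/mol away, outside the margin.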